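`[CoH:3]<-1(<-[C-]#[O+])(<-[P:4](c2ccccc2)(C)C)(<-[CH:1](=[CH2:5]1)CSc1n2c(cnn1)cnc2CCC)<-[C-]#[O+]`

The organic partner is a terminal alkene, C1-C5, and Co3 holds both of its carbons side-on. Its C1 carries a methylene linked through sulfur to a fused pair of rings, a triazine and an imidazole, with a propyl group on the imidazole. You asked: what does it take for H3, the hydride on Co3, to reach C5? Here is the step, from the hydride alkene complex to the alkyl complex: `[CoH:3]<-1(<-[C-]#[O+])(<-[P:4](c2ccccc2)(C)C)(<-[CH:1](=[CH2:5]1)CSc1n2c(cnn1)cnc2CCC)<-[C-]#[O+]>>[Co:3](<-[C-]#[O+])([C@H:1](CSc1nncc2n1c(CCC)nc2)[CH3:5])(<-[P:4](C)(c1ccccc1)C)<-[C-]#[O+]`. The step is a hydride shift from cobalt to the end carbon of a bound alkene. The ligands of Co3 at the start include dimethylphenylphosphine and two carbon monoxide ligands. In the product drawing, Co3 carries C1, the two carbonyls and the phosphine. C5-H3 forms, and Co3-H3 and Co3-C5 pass into an agostic contact. The neural network potential OrbMol v2 yielded both energies and geometries; OrbMol v2 imitates ωB97M-V/def2-TZVPD, and a small network taught at this level on like steps corrected both geometries and energies. The complex was taken as a singlet at all three points.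

The forecaster was given the structures, the type of step, the method and a remark on the start, and no number. The forecaster reasoned that the alkene had to turn about its bond to the metal before it could accept the hydride, giving up some back-donation from cobalt and paying that cost on the way to the saddle point. It judged that the strong phosphine donor enriched the hydride and weakened its bond to cobalt, which helped migration, while the carbonyls kept the metal fairly electron-poor and the alkene a reasonable acceptor. It expected a modest penalty from crowding between the phosphine and the carbon bearing the side chain, and only a small electronic effect from the sulfur-linked group. It reasoned that late-row hydride migrations are usually easy and that an agostic contact gave the product some stability, and it settled on a low-to-moderate barrier. It pictured an early to intermediate saddle point, strongly cyclic, with the cobalt-hydrogen bond stretched only slightly and the new carbon-hydrogen bond well short of complete.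

Now for what the calculation found, beginning with the shape of the path. At the start the alkene lies across the line from Co3 to H3, and at the transition state it is still partly turned. At the start P4 stands opposite H3 on Co3, and at the end it stands beside H3. Follow the moving hydrogen next. At the outset Co3-H3 is 1.46 Å, at the top 1.49 Å, at the finish 1.78 Å, and for Co3-H3 in the transition state the forecast was 1.53 Å, 0.04 Å too long. C5-H3 is 1.63 Å at the top and 1.16 Å at the finish, and on C5-H3 at the saddle point the forecaster gave 1.70 Å, which is 0.07 Å too long. Co3-C5 is 2.07 Å at the outset, 2.09 Å at the top and 2.22 Å at the finish. C1-C5 is 1.39 Å at the outset, 1.41 Å at the top and 1.50 Å at the finish, and Co3-C1 is 2.05 Å at the top and 1.95 Å at the finish. At the top the angle C1-Co3-H3 comes to 86°, and at the top the angle Co3-H3-C5 comes to 84°. The drawing omits it, but at the end H3 and C5 are still held by Co3, an agostic contact.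

The energy answers your question. Barriers count from the first minimum, as gas-phase electronic energy. The step takes a climb of 8.9 kcal/mol to the saddle point. The path started from a single initial conformer. On the barrier the forecaster said 12.0 kcal/mol, which is 3.1 kcal/mol too high. The end minus the start comes to -0.1 kcal/mol, and the two count as level. Electronic energies contain no zero-point energy, while a hydrogen moves in this step. One arrangement of the ligands was computed, and no other reactive group of the molecule was tested. The calculation did not choose which carbon ends on cobalt; the drawing set it.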